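I start with what the forecaster could see. It had the two drawn structures, the list of bonds that change, the method and the medium. It had no energy, no distance and no bond order. I put myself in the same seat and read the drawing.

Names come next: partner A is `CC[C:1]([OH:5])=[C:2]=N`, which bears C1, C2, H5 and O5, and partner B is `O=[C:3]=[O:6]`, which bears C3 and O6. The whole step is `CC[C:1](=[C:2]=N)[OH:5].O=[C:3]=[O:6]>>[H]/N=[C:2](\[C:3](=O)[OH:6])[C:1](CC)=[O:5]`.

Now the bonds. C3-C2 forms. O6-H5 forms. O5-H5 breaks. In the drawing C1-C2 and C3-O6 drop to single bonds and C1-O5 rises to a double bond. I count the reacting atoms: H5, O5, C1, C2, C3, O6. That makes a ring of six atoms at the transition state. The product is `[H]/N=[C:2](\[C:3](=O)[OH:6])[C:1](=[O:5])CC`, with an acid group, an imine and a ketone around C2.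

What did the forecaster make of this? The forecaster pictured carbon-carbon bond making and proton transfer as one cyclic event. It reasoned that O5 would push electron density through C1 into C2, so that C2 should be a good nucleophile. It thought that the linear partner would be a poor electrophile and would have to bend in order to bond. The forecaster judged the proton transfer to be the easier part, since the proton would leave an oxygen atom. It reasoned that no charge would develop enough to help the transition state. The forecaster concluded that the climb should be a costly one. For the geometry, it expected the new carbon-carbon bond to be partly made at a typical forming distance. It expected the proton to sit about midway between the two oxygen atoms. The forecaster concluded that the transition state would be central.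

Now I turn to the calculation. I take geometry before energy. The saddle point has C3-C2 at 1.98 Å and O6-H5 at 1.64 Å and O5-H5 at 1.00 Å at the transition state. I check where the proton belongs: O6-H5 at the transition state, 1.64 Å, is longer than O5-H5, 1.00 Å. For reference, the calculation gives an O5-H5 distance of 0.97 Å at the reactant end of the path.

How far has each bond gone? I need a convention for that: the bond orders are of Wiberg's kind, in the IAO basis and the charges are IAO charges. For the carbon-carbon bond, C3-C2 has made 42% of its change in bond order at the transition state. For the two bonds to the proton, O6-H5 has made 15% of its change in bond order, and O5-H5 has made 17% of its change in bond order. As for the sequence, along the path O6-H5 lags behind C3-C2. The proton's two bonds go as a pair: along the path O5-H5 and O6-H5 change together. As for the overall shape, the path runs in one stage. The overall measure is this: on average the three forming and breaking bonds stand at 25% of their change in bond order at the transition state.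

From here on I need energies, and their convention comes with them: barriers are counted from the complex of the two partners; unless something else is named they are given in electronic energy, in the gas phase, at B3LYP-D3(BJ)/def2-SVP.

Which way does charge move? I look at the orbitals of the partners, where the gap from the HOMO of partner B to the LUMO of partner A, 9.6 eV, is larger than the gap from the HOMO of partner A to the LUMO of partner B, 6.3 eV. The charges give the flow itself: partner A has given up 0.27 e of charge at the transition state.

Now the climb itself. The calculation gives a barrier of 17.0 kcal/mol in electronic energy above the complex of the two partners at B3LYP-D3(BJ)/def2-SVP in the gas phase. Beyond the saddle point it gives a reaction energy of -19.8 kcal/mol in electronic energy between the minima at the two ends of the path at B3LYP-D3(BJ)/def2-SVP in the gas phase.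

I go through the items one at a time. On the carbon-carbon distance: the blind forecast of 2.05 Å for C3-C2 at the transition state came out 0.07 Å too long, which counts as a hit. On the distance from the proton to O6: the forecast of 1.30 Å for O6-H5 came out 0.34 Å too short. On the place of the transition state along the path: the blind forecast that the transition state would be central does not hold: this is an early transition state. On the barrier: the blind forecast of 27.0 kcal/mol for the barrier in electronic energy above the complex of the two partners at B3LYP-D3(BJ)/def2-SVP in the gas phase came out 10.0 kcal/mol too high.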